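What happens in the step `[H]/N=[C:9](/N)[N+:5](=[C:3](C)C)[CH2-:4]>>[H]/N=[C:9](/N)[CH2:4][N:5]=[C:3](C)C`, and how high is its barrier? C4-C9 has to be made and C9-N5 has to be broken. A carbon-carbon bond forms and a carbon-nitrogen bond breaks: this step and the other members of its class, steps that start from one molecule, taken from a public data set and computed anew, share this pattern of bonds. The sorting looks at the changing bonds and at which of them share an atom, at nothing beyond in the molecule; the members hold up to 10 non-hydrogen atoms.

The reactant is one neutral open-chain molecule that carries two opposite formal charges on neighbouring atoms. N5 is the positive centre and has three partners: it is double-bonded to C3 and singly bonded to C9 and to C4. C4 is the negative centre, a methylene carbon with two hydrogens, and N5 is its one neighbour among the heavy atoms. C3 bears two methyl groups beside its link to N5. C9 bears two further nitrogens beside N5: an imino nitrogen, double-bonded to C9 and carrying one hydrogen, and an amino nitrogen with two hydrogens. C9 and C4 are both neighbours of N5, and the bonds C4-C9 and C9-N5 share the atom C9. The product has C4-C9 as its new bond, and C9 bears C4 in place of N5. C4 is now a neutral methylene carbon between C9 and N5, and N5 is a neutral nitrogen bound to C4 and C3, with neither formal charge left.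

In this class one molecule passes through the saddle point; its barriers here are measured from the minimum at the reactant end of the path, at B3LYP-D3(BJ)/def2-SVP, on that level's own geometries and harmonic frequencies, the gas ideal at 1 atm, 298.15 K. From electronic to Gibbs free energy a barrier adds three changes: zero-point energy, thermal enthalpy, and entropy times minus the temperature. This step's barrier is 32.2 kcal/mol in electronic energy and 31.0 kcal/mol in free energy: a correction of -1.2 kcal/mol. In the 135 steps counted for this class the median correction is -1.6 kcal/mol, four in five from -3.1 kcal/mol to -0.2 kcal/mol; this step's correction lies inside that range. Taking 1.6 kcal/mol off the electronic barrier of each of these steps gave the one in free energy to within 1.5 kcal/mol in at least four cases in five: the margin to keep. For this step the median correction gives 30.6 kcal/mol, the computed barrier 31.0 kcal/mol: a gap of 0.4 kcal/mol, inside the margin.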